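How high is the barrier of the step `CC[C:7]1=[CH:1][CH:9]=[CH:3]C1.CC(=O)OC[CH:6]=[O:4]>>CC[C@:7]12C[C@H:3]([CH:9]=[CH:1]1)[O:4][C@H:6]2COC(C)=O`, and what does "the barrier" stand for?

C7, one end of the diene unit in the five-membered ring, carries the ethyl group. C3, the other end, carries hydrogen, and a ring methylene links C3 to C7. In the aldehyde, C6 carries hydrogen and the acetoxymethyl group, and O4 is the carbonyl oxygen. C7-C6 and C3-O4 form, C1-C9 rises to a double bond, and C7-C1, C9-C3 and C6-O4 each drop to a single bond.

As drawn, from left to right, this step is a hetero-Diels-Alder reaction of a diene with a heterodienophile.

The forecaster reasoned that the ester stood one carbon removed from the aldehyde, so its pull on the carbonyl should be weak. The forecaster thought that the ring would help by locking the diene in the reactive shape. The ethyl group on C7 should hinder the carbon-carbon bond forming at that atom. Carbonyl partners should also pair poorly with simple dienes, and the barrier should exceed that for an activated alkene partner. For the reaction energy, the forecaster argued that the strong carbonyl pi bond would make the trade less rewarding than in an all-carbon cycloaddition. The bicyclic skeleton and its quaternary carbon should cost energy too. The forecaster expected a moderately downhill step, short of carbon-only cases.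

What follows is electronic energy at ωB97M-V/def2-TZVP on geometries from B3LYP-D3(BJ)/def2-SVP in the gas phase, with each barrier counted from the separated molecules, wherever nothing else is named. The transition state, exo with a ring of six reacting atoms, has a barrier of 21.3 kcal/mol at ωB97M-V/def2-TZVP//B3LYP-D3(BJ)/def2-SVP in the gas phase, in electronic energy, above the separated molecules. The blind forecast of 27.0 kcal/mol for the barrier in electronic energy above the separated molecules at ωB97M-V/def2-TZVP//B3LYP-D3(BJ)/def2-SVP in the gas phase lies 5.7 kcal/mol over the calculated value.

The kind of energy comes next. With zero-point energy the figure becomes a barrier of 23.6 kcal/mol at ωB97M-V/def2-TZVP//B3LYP-D3(BJ)/def2-SVP in the gas phase, in electronic energy with zero-point energy, above the separated molecules. Enthalpy gives a barrier of 22.7 kcal/mol at ωB97M-V/def2-TZVP//B3LYP-D3(BJ)/def2-SVP in the gas phase, in enthalpy, above the separated molecules. Harmonic free energy gives a barrier of 37.3 kcal/mol at ωB97M-V/def2-TZVP//B3LYP-D3(BJ)/def2-SVP in the gas phase, in free energy (harmonic, 1 atm), above the separated molecules.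

The treatment of low modes after Grimme gives each vibration an entropy between that of a harmonic oscillator and that of a free rotor, closer to the rotor the softer the vibration, while zero-point energy and enthalpy stay harmonic. That treatment gives a barrier of 37.9 kcal/mol at ωB97M-V/def2-TZVP//B3LYP-D3(BJ)/def2-SVP in the gas phase, in free energy (low modes after Grimme, 1 atm), above the separated molecules.

The standard state is the next choice. The harmonic treatment then gives a barrier of 35.4 kcal/mol at ωB97M-V/def2-TZVP//B3LYP-D3(BJ)/def2-SVP in the gas phase, in free energy (harmonic, 1 M), above the separated molecules. The low-mode treatment then gives a barrier of 36.0 kcal/mol at ωB97M-V/def2-TZVP//B3LYP-D3(BJ)/def2-SVP in the gas phase, in free energy (low modes after Grimme, 1 M), above the separated molecules.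

The count can also start from the complex that the two partners form. That zero gives a barrier of 27.0 kcal/mol at ωB97M-V/def2-TZVP//B3LYP-D3(BJ)/def2-SVP in the gas phase, in electronic energy, above the complex of the two partners. In free energy the same zero gives a barrier of 31.4 kcal/mol at ωB97M-V/def2-TZVP//B3LYP-D3(BJ)/def2-SVP in the gas phase, in free energy (harmonic, 1 M), above the complex of the two partners.

The step closes with a -12.5 kcal/mol reaction energy at ωB97M-V/def2-TZVP//B3LYP-D3(BJ)/def2-SVP in the gas phase, in electronic energy, between the separate, relaxed molecules of the two sides. The blind forecast of -14.0 kcal/mol for the reaction energy in electronic energy between the separate, relaxed molecules of the two sides at ωB97M-V/def2-TZVP//B3LYP-D3(BJ)/def2-SVP in the gas phase lies 1.5 kcal/mol under the calculated value and counts as a hit. The step also carries a -6.9 kcal/mol reaction energy at ωB97M-V/def2-TZVP//B3LYP-D3(BJ)/def2-SVP in the gas phase, in electronic energy, between the minima at the two ends of the path. It further carries a -2.2 kcal/mol reaction energy at B3LYP-D3(BJ)/def2-SVP in the gas phase, in electronic energy, between the minima at the two ends of the path.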